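I begin with what is drawn. Here is the phenyl member: `c1ccc([C:4]#[N+:2][S-:9])cc1.CO[C:7]#[C:1]C>>CO[c:7]1[c:4](-c2ccccc2)[n:2][s:9][c:1]1C`. In `c1ccc([C:4]#[N+:2][S-:9])cc1`, C4 carries the phenyl ring and is triply bonded to N2. N2 carries a formal positive charge and is bonded to S9, which carries a formal negative charge. In the alkyne `CO[C:7]#[C:1]C`, C7 and C1 share the triple bond. C7 carries the methoxy group and C1 carries a methyl group. Two bonds form: C4-C7 and S9-C1. The product `COc1c(-c2ccccc2)nsc1C` contains a five-membered ring with one sulfur, one nitrogen and three carbons. All four members share these bond changes.

Now I look for what differs. It is the group on C4. In the 4-chlorophenyl member, `[S-:9][N+:2]#[C:4]c1ccc(Cl)cc1`, one chlorine sits on the ring carbon opposite the one bound to C4. In the 2-fluorophenyl member, `Fc1ccccc1[C:4]#[N+:2][S-:9]`, one fluorine sits on a ring carbon next to the one bound to C4. In the pentafluorophenyl member, `Fc1c(F)c(F)c([C:4]#[N+:2][S-:9])c(F)c1F`, fluorine occupies all five free ring positions, and both neighbours of the carbon bound to C4 are among them.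

I sort the members by those two neighbouring positions. The 2-fluorophenyl and pentafluorophenyl members have fluorine there. The phenyl and 4-chlorophenyl members have hydrogen at both. The alkyne stays the same throughout.

I have two questions. How high is each barrier? Which other quantity changes from member to member along with it?

I need energies now. Unless something else is named, an energy here is an electronic energy at ωB97M-V/def2-TZVP on geometries from B3LYP-D3(BJ)/def2-SVP in the gas phase and a barrier is counted from the separated molecules. I line up the four barriers, and the calculation places them in rising order of the barrier in electronic energy above the separated molecules at ωB97M-V/def2-TZVP//B3LYP-D3(BJ)/def2-SVP in the gas phase: the pentafluorophenyl member, 11.0 kcal/mol; the 2-fluorophenyl member, 13.4 kcal/mol, and the 4-chlorophenyl member, 13.4 kcal/mol, and the phenyl member, 14.0 kcal/mol, about the same. Across the series I get a range of 3.0 kcal/mol between the lowest and the highest value of the barrier in electronic energy above the separated molecules at ωB97M-V/def2-TZVP//B3LYP-D3(BJ)/def2-SVP in the gas phase in the series.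

I take one quantity at a time, beginning with the overall step. The calculation places the members in rising order of the reaction energy in electronic energy between the separate, relaxed molecules of the two sides at ωB97M-V/def2-TZVP//B3LYP-D3(BJ)/def2-SVP in the gas phase: the pentafluorophenyl member, -93.8 kcal/mol; the 4-chlorophenyl member, -91.7 kcal/mol; the phenyl member, -90.5 kcal/mol, and the 2-fluorophenyl member, -90.2 kcal/mol, about the same.

Next I go to the transition state. How far have the two new bonds come? The bond orders are of Wiberg's kind, in the IAO basis and the charges are IAO charges, at B3LYP-D3(BJ)/def2-SVP. The transition state is early in all four members. I check one member from each of my two groups. On average the two forming bonds stand at 18% of their change in bond order at the transition state of the phenyl member. On average the two forming bonds stand at 18% of their change in bond order at the transition state of the pentafluorophenyl member.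

How evenly do the two bonds change? I read a synchronicity of 0.97 at the transition state of the phenyl member, a synchronicity of 0.96 at the transition state of the 4-chlorophenyl member and a synchronicity of 0.97 at the transition state of the 2-fluorophenyl member. For the fourth I read a synchronicity of 0.94 at the transition state of the pentafluorophenyl member. I turn to the individual bonds in the first three. C4-C7 and S9-C1 are about equally far along at the transition state of the phenyl member, and C4-C7 and S9-C1 are about equally far along at the transition state of the 2-fluorophenyl member. For the remaining one of these, at the transition state of the 4-chlorophenyl member, C4-C7 and S9-C1 are about equally far along.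

Now I want a distance. The sulfur end of the alkyne's new connection is the one I pick. The optimised structures give, in rising order of the length of S9-C1 at the transition state: the phenyl member, 2.78 Å, and the 2-fluorophenyl member, 2.79 Å, and the 4-chlorophenyl member, 2.79 Å, about the same; the pentafluorophenyl member, 2.85 Å.

Charge comes next. What does S9 carry at the saddle point in each member? I start with 0.02 e on S9 at the transition state of the phenyl member and 0.03 e on S9 at the transition state of the 4-chlorophenyl member. Then come 0.04 e on S9 at the transition state of the 2-fluorophenyl member and 0.05 e on S9 at the transition state of the pentafluorophenyl member.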